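The forecaster could see the drawn structures, the list of bonds that change, and the method to be applied; it could see no energy, no length and no bond order. The reaction is `C/[CH:3]=[CH:9]\C.[H]/N=[C:4](\C)[OH:7]>>[H]/N=[C:4](\C)[CH:9](C)[CH:3](C)[OH:7]`. For naming, partner A is `[H]/N=[C:4](\C)[OH:7]`, which bears C4 and O7, and partner B is `C/[CH:3]=[CH:9]\C`, which bears C3 and C9. Read off the drawing, the job is plain enough: the hydroxyl oxygen O7 sits on C4, the same carbon that carries the double bond to nitrogen and a methyl group. The C4-O7 bond breaks. The C4-C9 bond forms, and the O7-C3 bond forms as well. The hydroxyl group is handed across from one carbon to another while its old carbon picks up the other end of the alkene. The reacting atoms C4, O7, C3 and C9 make a ring of four atoms at the transition state.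

The forecaster reasoned that a four-membered arrangement of this kind would give poor overlap between the breaking bond and the forming ones. It thought that the conjugation of C4 with the imine nitrogen should strengthen the carbon-oxygen bond that has to go. The methyl groups on the alkene were expected to give little help to any charge developing on the alkene carbons. The forecaster argued that nothing in either molecule could act as a relay for the transfer, so the climb should be very high. For the geometry, the forecaster pictured the old bond from oxygen to C4 as strongly stretched, and it pictured the new bond from oxygen to C3 as only partly made. It judged that bond making and bond breaking would be about equally advanced, so the saddle point should sit midway along the path.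

Now to the optimised saddle point, starting with the geometry around oxygen. For the new bond to the alkene carbon the structure has an O7-C3 distance of 1.89 Å at the transition state, on the way to an O7-C3 distance of 1.42 Å at the product end of the path. The blind forecast of 2.05 Å for O7-C3 at the transition state is 0.16 Å longer than the calculated value. The old bond starts from a C4-O7 distance of 1.35 Å at the reactant end of the path, and the saddle point shows a C4-O7 distance of 1.54 Å at the transition state. On that bond, the forecast of 1.95 Å for C4-O7 is 0.41 Å longer than the calculated value. The carbon-carbon contact completes the ring, with a C4-C9 distance of 1.77 Å against a C4-C9 distance of 1.53 Å at the product end of the path.

How far each bond has come is a question for bond orders, and here charges are IAO charges and bond orders are Wiberg bond orders in the IAO basis, at B3LYP-D3(BJ)/def2-SVP. Going round the ring, C4-C9 stands at 65% of its change in bond order at the transition state, and O7-C3 stands at 44% of its change in bond order. For the bond being given up, C4-O7 stands at 31% of its change in bond order. By these bond orders, bond making runs ahead of bond breaking, whereas the forecaster had expected the two to be about equally advanced. As an overall figure, the three forming and breaking bonds have made 47% of their change in bond order on average. Where that places the saddle point along the path: the blind forecast that the transition state would be central holds: this is a central transition state.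

What remains is the cost of getting there. A word on conventions is needed at this point: the level is ωB97M-V/def2-TZVP//B3LYP-D3(BJ)/def2-SVP in the gas phase and the energies are given in electronic energy, unless something else is named; a barrier is counted from the separated molecules. Splitting the climb into the bending of each molecule and what they give each other, the calculation finds an electronic distortion energy of partner A of 40.8 kcal/mol at B3LYP-D3(BJ)/def2-SVP in the gas phase. Beside it stands an electronic distortion energy of partner B of 20.7 kcal/mol at B3LYP-D3(BJ)/def2-SVP in the gas phase. The return from bringing the two bent pieces into contact is an electronic interaction energy of -1.8 kcal/mol between the two distorted partners at the transition state at B3LYP-D3(BJ)/def2-SVP in the gas phase. The level used for the geometry yields a barrier in electronic energy above the separated molecules at B3LYP-D3(BJ)/def2-SVP in the gas phase that comes to 59.6 kcal/mol. The refined single-point energy gives a barrier in electronic energy above the separated molecules at ωB97M-V/def2-TZVP//B3LYP-D3(BJ)/def2-SVP in the gas phase that comes to 62.7 kcal/mol. The blind forecast of 61.0 kcal/mol for the barrier in electronic energy above the separated molecules at ωB97M-V/def2-TZVP//B3LYP-D3(BJ)/def2-SVP in the gas phase lies 1.7 kcal/mol under the calculated value and counts as a hit.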